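Two bonds have to be made in `CC[CH:3]=[C:4]=O.ClC=[C:6]=[O:2]>>CC[C@H:3]1[C:4](=O)[O:2]/[C:6]1=C/Cl`: C3-C6 and C4-O2. Nothing has to be broken outright, but two double bonds give up one of their two links: C3-C4 drops to a single bond, and C6-O2 drops to a single bond. Both reactants are ketenes, and each has a central carbon with two double bonds. In `CC[CH:3]=[C:4]=O` that carbon is C4, double-bonded to C3 and to its own oxygen, and C3 carries an ethyl group and a hydrogen. In `[O:2]=[C:6]=CCl` the central carbon is C6, double-bonded to O2 and to a terminal carbon that carries a chlorine atom and a hydrogen. The two ketenes therefore enter the ring through different double bonds: the ethyl ketene through its carbon-carbon double bond C3-C4, the chloro ketene through its carbon-oxygen double bond C6-O2. The carbonyl group at C4 and the double bond from C6 to the chlorine-bearing carbon appear unchanged in `CC[C@H:3]1[C:4](=O)[O:2]/[C:6]1=C/Cl`, where both stand outside the ring. Following the atoms round that ring gives C3, C4, O2 and C6, so it has four members and closes through C3-C6. C3 ends with four single bonds, to the ethyl group, a hydrogen, C4 and C6, and it is drawn as a stereocentre. O2 ends as the ring oxygen, singly bonded to C4 and C6. C4 is the carbonyl carbon of a cyclic ester, so the product is a beta-lactone. C6 stays an alkene carbon, and its double bond to the chlorine-bearing carbon is drawn with a defined geometry. How high is the barrier on the way to this ring?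

No structure was relaxed in a solvent: each number there rests on single points at the gas-phase geometries and is set against the gas phase; energies are electronic, at B3LYP-D3(BJ)/def2-SVP, the barrier counted from the complex of the two partners; 0.5 kcal/mol or less counts as about the same. The calculation gives a barrier of 17.0 kcal/mol in the gas phase. The conductor-like model lowers the barrier by 6.1 kcal/mol in acetonitrile and lowers it by 3.3 kcal/mol in toluene. SMD lowers the barrier by 6.4 kcal/mol in acetonitrile and lowers it by 2.9 kcal/mol in toluene. The conductor-like model and SMD lie within 0.5 kcal/mol of each other in the barrier, for each solvent. Charges are IAO charges. As drawn, the labelled atoms are C3 and C4 of the ethyl ketene and C6 and O2 of the chloro ketene; at them C3-C6 and C4-O2 form, and C3-C4 and C6-O2 drop to single bonds. The labelled atoms bear 0.11 e more charge, whatever its sign, at the transition state than at the reactant end of the path. In every 100 steps computed alike whose labelled atoms bear over 0.10 e more charge, signs aside, at the transition state, acetonitrile in the conductor-like model lowers the barrier in 64, raises it in 16 and leaves it about the same in 20: this step belongs to the 64 with the lower barrier; in SMD acetonitrile lowers this step's barrier.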